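`C=C/[CH:9]=[N+:8](/C)[CH2-:4].N#CC[CH:2]=[CH2:5]>>C=C[C@@H:9]1[N:8](C)[CH2:4][C@@H:2](CC#N)[CH2:5]1`

`C/[N+:8]([CH2-:4])=[CH:9]/[C:6](C)=[O:10].N#CC[CH:2]=[CH2:5]>>C[N:8]1[CH2:4][C@@H:2](CC#N)[CH2:5][C@@H:9]1[C:6](C)=[O:10]`

One class holds both reactions shown: taken from left to right as drawn, either one is a 1,3-dipolar cycloaddition of an azomethine ylide to an alkene.

The single change between the two structures is the group on C9: the vinyl member carries a vinyl group there, the acetyl member an acetyl group. The left-hand side of each reaction holds two separate molecules. One is the azomethine ylide, drawn with a formal positive charge on N8 and a formal negative charge on the methylene carbon C4. The other is the alkene, with the cyanomethyl group on C2 and C5 as its terminal carbon. The right-hand side of each reaction holds one molecule, a five-membered ring that runs N8, C4, C2, C5, C9 and back to N8, and it carries no formal charges. Two bonds form, C9-C5 and C4-C2. No bond breaks outright: C5-C2 drops to a single bond, and C9-N8 drops to a single bond. C2 and C9 are stereocentres in the ring as drawn. On both sides the changed group is bonded directly to C9, an atom whose bonds change; on the right-hand side it stands on the ring as a substituent, next to N8 and C5. In the acetyl member its point of attachment is the carbonyl carbon C6.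

What is compared throughout is the reaction energy at B3LYP-D3(BJ)/def2-SVP in the gas phase; which member has the lower, that is the more negative, reaction energy is said only for differences above 1.0 kcal/mol; structures are not part of the comparison: reactants and products are those of B3LYP-D3(BJ)/def2-SVP, and so are the harmonic frequencies; one definition serves both members: right-hand side less left-hand side, taken between the separate, relaxed molecules of the two sides; free energy is meant at 298.15 K, with each molecule as an ideal gas at 1 atm; both reactions join two molecules into one; the entropy lost with the free motion of two molecules enters only the free energy, with a plus sign.

In electronic energy the vinyl member shows a reaction energy of -61.8 kcal/mol, the acetyl member one of -51.8 kcal/mol, so that the vinyl member lies 10.0 kcal/mol lower.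

The reaction energies in free energy are -43.0 kcal/mol (the vinyl member) and -34.1 kcal/mol (the acetyl member); the vinyl member's reaction energy is the lower of the two, by 8.9 kcal/mol.

The difference, the acetyl member's reaction energy less the vinyl member's, is itself a reaction energy: that of a formal exchange, the acetyl member's reaction run forwards and the vinyl member's run backwards.

Between electronic energy and free energy the shifts in reaction energy are +18.8 kcal/mol for the vinyl member, +17.7 kcal/mol for the acetyl member; the difference reads +10.0 kcal/mol in electronic energy and +8.9 kcal/mol in free energy and so changes by 1.1 kcal/mol.

For this class the count runs over 381 pairs, which draw on 354 reactions: 0.5 kcal/mol is the median size of a difference's change, 18.6 kcal/mol that of a reaction energy's shift; in eight pairs out of ten the change is 1.0 kcal/mol or less; 298 pairs can be ranked in electronic energy, and in free energy the ranking is unchanged in 278, reversed in none and lost, as too close, in 20; this pair was itself counted.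

Given a further pair from this class, carry the difference in electronic energy over unchanged; eight times out of ten the difference in free energy lies within 1.0 kcal/mol of that; in 278 of the 298 ranked pairs the lower member stays the same; the 0.5 kcal/mol of a difference compares with 18.6 kcal/mol for a reaction energy on its own: at least double; whether the harmonic treatment is right in itself, these counts do not say.

This pair's own difference changes by 1.1 kcal/mol between the two settings, outside the rule's 1.0 kcal/mol; and the vinyl member keeps the lower reaction energy from electronic energy to free energy.

How often such an estimate holds was counted on some computed cases of the class; for further cases it may hold less often.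

On the same geometries the more reliable ωB97M-V/def2-TZVP gives electronic reaction energies of -69.8 kcal/mol for the vinyl member and -57.1 kcal/mol for the acetyl member.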